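`[CH:9]#[N+:1][O-:5].CO[C:3]1=[CH:7]CCCC1`

The forecaster thought of the methoxy group on C3 as soon as it saw `[CH:9]#[N+:1][O-:5].CO[C:3]1=[CH:7]CCCC1>>CO[C@:3]12CCCC[C@H:7]1[CH:9]=[N:1][O:5]2`: that group should make the alkene electron-rich.

As drawn, from left to right, this step is a 1,3-dipolar cycloaddition of a nitrile oxide to an alkene.

Partner A is `[CH:9]#[N+:1][O-:5]`, which bears N1, O5 and C9, and partner B is `CO[C:3]1=[CH:7]CCCC1`, which bears C3 and C7.

I read the drawing before anything else. In partner A, N1 sits between C9 and O5. C3 carries the methoxy group and C7 carries one hydrogen; both belong to a six-membered ring. C9-C7 forms. O5-C3 forms. A new ring of five atoms closes: C3, C7, C9, N1, O5. C7-C3 drops to a single bond, and C9-N1 drops to a double bond. I commit to that map.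

Now I follow the forecaster's reasoning. It reasoned that C9 would be the electrophilic end of partner A. The forecaster argued that the frontier orbital of partner B would be weighted toward C7. C9-C7 should therefore be the dominant bond. The forecaster argued that C3 would end up quaternary and electronically poorer, so O5-C3 should trail. It guessed a length for each forming bond, with O5-C3 noticeably longer than C9-C7.

The barrier comes next in that reasoning. The forecaster assumed that small partner A would be cheap to distort. It expected the methoxy group to improve the orbital match and to bring the barrier down. It also expected the substituted ring and the new quaternary centre at C3 to push back somewhat. It guessed a barrier from those opposing pulls. The forecaster expected the step to release energy, and it concluded from the long forming bonds that the transition state would be early.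

I turn to the calculation and start at the saddle point. It is a true saddle, with a single imaginary frequency of 379i cm-1. The optimised structure has a C9-C7 distance of 2.12 Å at the transition state. The forecast of 2.20 Å for C9-C7 is 0.08 Å longer than the calculated value and counts as a hit. The other contact comes out as an O5-C3 distance of 2.79 Å. The forecast of 2.50 Å for O5-C3 is 0.29 Å shorter than the calculated value. The finished ring has a C9-C7 distance of 1.50 Å at the product end of the path and an O5-C3 distance of 1.45 Å.

How far have the bonds come? The bond orders are of Wiberg's kind, in the IAO basis and the charges are IAO charges, at B3LYP-D3(BJ)/def2-SVP. The forming bonds carry a bond order of 0.34 for C9-C7 at the transition state and a bond order of 0.13 for O5-C3. Among the bonds already present I note a bond order of 2.14 for C9-N1, a bond order of 1.50 for C7-C3 and a bond order of 1.37 for N1-O5. C9-C7 has covered 34% of the way to its product bond order, and O5-C3 has covered 14% of the way to its product bond order. On average the two forming bonds stand at 24% of their change in bond order. The blind forecast that the transition state would be early holds: the transition state is early. Along the path the bonds change in one stage, and along the path O5-C3 lags behind C9-C7.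

Now the orbitals. The gap from the HOMO of partner A to the LUMO of partner B at B3LYP-D3(BJ)/def2-SVP, 8.3 eV, is larger than the gap from the HOMO of partner B to the LUMO of partner A at B3LYP-D3(BJ)/def2-SVP, 6.2 eV. Charge comes next. Partner B has given up 0.18 e of charge at the transition state, and partner A has taken up 0.18 e of charge at the transition state.

I am ready for energies. Barriers are counted from the complex of the two partners; unless something else is named they are given in electronic energy, in the gas phase, at ωB97M-V/def2-TZVP//B3LYP-D3(BJ)/def2-SVP. What does it cost to bend the partners into shape? The bill opens with 18.1 kcal/mol of electronic energy to distort partner A into its transition-state shape at B3LYP-D3(BJ)/def2-SVP in the gas phase. Next comes 9.6 kcal/mol of electronic energy to distort partner B into its transition-state shape at B3LYP-D3(BJ)/def2-SVP in the gas phase. At this level partner A is harder to distort than the forecaster assumed, and bears the larger of the two costs. Against those stands an electronic interaction energy of -16.8 kcal/mol between the two distorted partners at the transition state at B3LYP-D3(BJ)/def2-SVP in the gas phase. I note the whole step as well, with a reaction energy of -50.4 kcal/mol in electronic energy between the minima at the two ends of the path at ωB97M-V/def2-TZVP//B3LYP-D3(BJ)/def2-SVP in the gas phase.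

One question remains: how high is the climb from the complex?

The barrier in electronic energy above the complex of the two partners in the gas phase, always with the saddle point and the minima on both sides as optimised at B3LYP-D3(BJ)/def2-SVP, comes to 13.0 kcal/mol at B3LYP-D3(BJ)/def2-SVP, 13.1 kcal/mol at B3LYP/6-31G(d), 18.8 kcal/mol at M06-2X/def2-TZVP, 13.5 kcal/mol at PBE0-D3(BJ)/def2-TZVP and 17.5 kcal/mol at ωB97M-V/def2-TZVP. The blind forecast of 12.0 kcal/mol for the barrier in electronic energy above the complex of the two partners at ωB97M-V/def2-TZVP//B3LYP-D3(BJ)/def2-SVP in the gas phase lies 5.5 kcal/mol under the calculated value.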